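Bonds to make and break, read from `C[N+:4](C)([O-:8])[CH2:7][CH2:1]C(=O)C(F)(F)F>>C[N:4](C)[OH:8].O=C(C(F)(F)F)[CH:1]=[CH2:7]`: H1-O8 forms, H1-C1 breaks and C7-N4 breaks. The step drawn here, read from left to right, is a Cope elimination. The reactant `C[N+:4](C)([O-:8])[CH2:7][CH2:1]C(=O)C(F)(F)F` is an amine oxide with a formal positive charge on N4 and a formal negative charge on O8. N4 carries two methyl groups, O8 and the methylene carbon C7. C7 is bonded to C1, another methylene carbon, which holds H1 and the carbonyl carbon of a trifluoromethyl ketone. H1 passes from C1 to O8, and N4 leaves C7. C1-C7 rises to a double bond. One product is `C[N:4](C)[OH:8]`, a hydroxylamine in which O8 bears the former H1 and neither N4 nor O8 has a formal charge. The other is `[CH2:7]=[CH:1]C(=O)C(F)(F)F`, a trifluoromethyl ketone whose carbonyl carbon stands on C1 of the new alkene, with C7 as its methylene end. The transition state is s-cis: the carbonyl group on C1 has its oxygen on the same side of its bond to C1 as the forming double bond C1-C7. A barrier is counted from the reactant at its lowest located minimum; no structure was relaxed in a solvent model: each such model acts on the gas-phase geometries as they are; the level is B3LYP-D3(BJ)/def2-SVP throughout, and the kind of energy is electronic. From the gas phase to a conductor-like polarizable continuum model of acetonitrile this step's barrier goes from 9.3 kcal/mol to 13.8 kcal/mol: the change of medium shifts the barrier by +4.5 kcal/mol. With 73 steps of this class counted, the median shift of the barrier is +4.5 kcal/mol; eight of ten lie between +2.5 kcal/mol and +5.5 kcal/mol; this step, itself counted, lies within that span. When a further step of the class is taken up, its barrier in the gas phase plus 4.5 kcal/mol stands for the one in the conductor-like model of acetonitrile, in most cases within 2.0 kcal/mol, the span's greatest distance from the median; the margin is on the shift alone, not on how true the continuum model is. For the step at hand, 9.3 kcal/mol plus 4.5 kcal/mol gives 13.8 kcal/mol, the very value computed in the conductor-like model of acetonitrile, to the tenth; without the 4.5 kcal/mol of the rule the gap is 4.5 kcal/mol.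

How often such an estimate holds was counted on some computed cases of the class; for further cases it may hold less often.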